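`C=[NH+:7]/[C:9](C)=[C:1](/C(C)=O)[O-:4]`

O4-H7 forms and N7-H7 breaks. That is the whole job as drawn: one proton moves from nitrogen to oxygen. I start from `C=[NH+:7]/[C:9](C)=[C:1](/C(C)=O)[O-:4]`. N7 carries the positive charge and H7. O4 carries the negative charge and stands on C1. C1 is joined to C9, and C9 is joined to N7. I end at `C=[N:7]/[C:9](C)=[C:1](/C(C)=O)[OH:4]`, where both formal charges are gone and O4 holds the former H7.

Now the shape of the saddle point. I count the reacting atoms: H7, N7, C9, C1, O4. They form a ring of five atoms at the saddle point. I commit to that count and move on.

What is open? How high is the climb for this proton transfer? How much energy separates the two minima? And how much does each number move when the level changes?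

I need a convention before any energy. Here it is: what follows is electronic energy at B3LYP-D3(BJ)/def2-SVP in the gas phase wherever nothing else is named, with each barrier counted from the minimum at the reactant end of the path. The saddle point and both minima were optimised at B3LYP-D3(BJ)/def2-SVP. Every other level is a single point on those geometries.

I begin with the geometry's own level. The calculation gives a 6.2 kcal/mol barrier in electronic energy above the minimum at the reactant end of the path at B3LYP-D3(BJ)/def2-SVP in the gas phase. For the two ends it gives a reaction energy in electronic energy between the minima at the two ends of the path at B3LYP-D3(BJ)/def2-SVP in the gas phase that comes to -4.9 kcal/mol.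

Next I move on to the closest relative by name. The calculation then gives a 6.1 kcal/mol barrier in electronic energy above the minimum at the reactant end of the path at B3LYP/def2-SVP//B3LYP-D3(BJ)/def2-SVP in the gas phase. On the step between these two, at B3LYP-D3(BJ)/def2-SVP, in electronic energy, the D3(BJ) dispersion term moves the barrier, counted from the minimum at the reactant end of the path, by 0.1 kcal/mol, which counts as about the same. The two ends give a reaction energy in electronic energy between the minima at the two ends of the path at B3LYP/def2-SVP//B3LYP-D3(BJ)/def2-SVP in the gas phase that comes to -4.7 kcal/mol.

Now the next level in line. What does it make of the same climb? The calculation gives a 6.0 kcal/mol barrier in electronic energy above the minimum at the reactant end of the path at M06-2X/def2-TZVP//B3LYP-D3(BJ)/def2-SVP in the gas phase. Against my starting level, going from B3LYP-D3(BJ)/def2-SVP to M06-2X/def2-TZVP//B3LYP-D3(BJ)/def2-SVP, in electronic energy in the gas phase, moves the barrier, counted from the minimum at the reactant end of the path, by 0.3 kcal/mol, which counts as about the same. For the ends of the path I get a reaction energy in electronic energy between the minima at the two ends of the path at M06-2X/def2-TZVP//B3LYP-D3(BJ)/def2-SVP in the gas phase that comes to -9.0 kcal/mol.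

One level remains. I ask the same two questions of it. I take the ends of the path this time, and the calculation gives a reaction energy in electronic energy between the minima at the two ends of the path at ωB97M-V/def2-TZVP//B3LYP-D3(BJ)/def2-SVP in the gas phase that comes to -9.2 kcal/mol. For the climb it gives a 6.0 kcal/mol barrier in electronic energy above the minimum at the reactant end of the path at ωB97M-V/def2-TZVP//B3LYP-D3(BJ)/def2-SVP in the gas phase. Against the level of the geometry, going from B3LYP-D3(BJ)/def2-SVP to ωB97M-V/def2-TZVP//B3LYP-D3(BJ)/def2-SVP, in electronic energy in the gas phase, moves the barrier, counted from the minimum at the reactant end of the path, by 0.2 kcal/mol, which counts as about the same.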